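`CC/[CH:2]=[CH:3]/[CH:4]=[CH:7]\[CH:8]=[CH2:1]`

At one end of the conjugated chain, C2 carries an ethyl group and one hydrogen; at the other end, C1 is a methylene end with two hydrogens; and the four carbons between them, C3, C4, C7 and C8, each carry one hydrogen: `CC/[CH:2]=[CH:3]/[CH:4]=[CH:7]\[CH:8]=[CH2:1]>>CC[C@@H:2]1[CH2:1][CH:8]=[CH:7][CH:4]=[CH:3]1`. As drawn, from left to right, this step is a 6 pi electrocyclic ring closure.

The reactant is an open-chain triene of eight carbons, six of them in the alternating run of double and single bonds and two in the ethyl group. Its three double bonds are C1-C8, C7-C4 and C3-C2, and the single bonds C8-C7 and C4-C3 link them. As drawn, the central double bond C7-C4 is cis, with C3 and C8 on the same side of it. The double bond C3-C2 is trans, with the ethyl group and C4 on opposite sides of it.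

One bond forms: C1-C2, which joins the two ends of the chain. C1-C8, C7-C4 and C3-C2 each drop to a single bond. C8-C7 and C4-C3 each rise to a double bond. Every hydrogen stays on its carbon, and the bonds of the ethyl group are untouched.

The product is a six-membered carbon ring with two double bonds, and the ethyl group lies outside that ring, attached at C2. C2 now bears the ethyl group and one hydrogen and is a stereocentre with its configuration drawn, and its new neighbour C1 is a ring methylene.

On geometries from B3LYP-D3(BJ)/def2-SVP throughout: electronic energies in the gas phase, with barriers from the reactant at its lowest located minimum. From B3LYP-D3(BJ)/def2-SVP to B3LYP-D3(BJ)/def2-TZVP this step's barrier goes from 28.8 kcal/mol to 29.6 kcal/mol: by +0.8 kcal/mol. Its class, 171 steps computed alike, has a median of +0.6 kcal/mol for that change, with eight of ten from +0.1 kcal/mol to +1.0 kcal/mol: this step lies inside that span. In eight of ten or more of these steps the class's median, added to the barrier at B3LYP-D3(BJ)/def2-SVP, gave the barrier at B3LYP-D3(BJ)/def2-TZVP to within 0.5 kcal/mol: on a next step of the class computed alike allow for that much. Tried on this step: 29.4 kcal/mol expected, 29.6 kcal/mol found at B3LYP-D3(BJ)/def2-TZVP: off by 0.2 kcal/mol, inside the allowance.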